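On seeing the structures, the forecaster thought of a closed four-centre addition: dihydrogen laid across a carbon-oxygen double bond, with nothing to help it. What can be read off the drawing? Partner A is `[H][H]`, which bears Ha and Hb, and partner B is `[O:9]=[c:2]1[nH]cn[nH]1`, which bears C2 and O9. In the course of the step Hb-Ha breaks, O9-Hb forms and C2-Ha forms, and the product is `OC1NC=NN1`. The carbonyl carbon sits in a five-membered ring between two nitrogen atoms that each carry a hydrogen.

The forecaster reasoned that orbital overlap in such a four-centre array would be poor. It reasoned that the strong, nonpolar bond of dihydrogen should be almost cleaved before either new bond could pay anything back. The forecaster argued that the two nitrogen neighbours would stabilise the carbonyl group by delocalising their lone pairs into it, and that the ring should also have delocalisation to give up. Making the carbonyl carbon tetrahedral would destroy both, in the forecaster's view. The forecaster concluded that the step should cost energy or at best come out even, and that the transition state should therefore lie toward the product side. The barrier was expected to exceed what a plain carbonyl group would demand. For the geometry the forecaster pictured a dihydrogen bond clearly stretched, and it guessed that the new bond to carbon would still be long.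

What has to be known to test this? To begin with, the arrangement at the saddle point. The reacting atoms form a ring of four atoms there, and the path runs in one stage. The vibration that carries the system across has a single imaginary frequency of 1716i cm-1.

How far apart are the two hydrogens at that point? The optimised structures have an Hb-Ha distance of 0.76 Å at the reactant end of the path and an Hb-Ha distance of 1.28 Å at the transition state. The forecast of 1.10 Å for Hb-Ha is 0.18 Å shorter than the calculated value.

And how close has Ha come to the carbon? The saddle point shows a C2-Ha distance of 1.91 Å, set against a C2-Ha distance of 1.11 Å at the product end of the path. On this contact, the blind forecast of 1.45 Å for C2-Ha at the transition state is 0.46 Å shorter than the calculated value. The third distance belongs to the oxygen side, where the geometry has an O9-Hb distance of 1.10 Å.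

How high is the climb? A convention is needed for that question: barriers are counted from the complex of the two partners; unless something else is named they are given in electronic energy, in the gas phase, at M06-2X/def2-TZVP//B3LYP-D3(BJ)/def2-SVP. Where does the cost sit? Counted from the separated molecules, the 45.7 kcal/mol of electronic energy to distort partner A, the 15.8 kcal/mol of electronic energy to distort partner B and the electronic interaction energy of 4.0 kcal/mol between them add up to the barrier of 65.5 kcal/mol in electronic energy above the separated molecules at B3LYP-D3(BJ)/def2-SVP in the gas phase. The end of the path has to be placed as well, and the calculation finds a reaction energy in electronic energy between the minima at the two ends of the path at M06-2X/def2-TZVP//B3LYP-D3(BJ)/def2-SVP in the gas phase that comes to 6.5 kcal/mol. From the complex, the step has a barrier in electronic energy above the complex of the two partners at M06-2X/def2-TZVP//B3LYP-D3(BJ)/def2-SVP in the gas phase that comes to 69.8 kcal/mol. Against that figure, the blind forecast of 88.0 kcal/mol for the barrier in electronic energy above the complex of the two partners at M06-2X/def2-TZVP//B3LYP-D3(BJ)/def2-SVP in the gas phase lies 18.2 kcal/mol over the calculated value.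

What remains is the position of the saddle point along the way, and lengths alone do not say it. A measure of bonding is required: by bond order is meant the Wiberg bond order in the IAO basis, by charge the IAO charge, at B3LYP-D3(BJ)/def2-SVP. By that measure Hb-Ha has made 73% of its change in bond order at the transition state, and O9-Hb has made 59% of its change in bond order. For the bond to carbon, C2-Ha has made 23% of its change in bond order. Over the set, the three forming and breaking bonds have made 52% of their change in bond order on average. As to where that puts the saddle point, the blind forecast that the transition state would be late does not hold: the transition state is central.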